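`Br[C:5]([CH:7]=[CH2:3])=[CH2:4].C/[N:8]=[CH:2]/c1ccncc1`

Same in both reactions: the imine `C/[N:8]=[CH:2]/c1ccncc1` meets a diene, and the same two bonds form, C4-C2 and C3-N8, closing a six-membered ring. Bromo member: `Br[C:5]([CH:7]=[CH2:3])=[CH2:4].C/[N:8]=[CH:2]/c1ccncc1>>C[N:8]1[CH2:3][CH:7]=[C:5](Br)[CH2:4][C@@H:2]1c1ccncc1`. Formyl member: `O=C[C:5]([CH:7]=[CH2:3])=[CH2:4].C/[N:8]=[CH:2]/c1ccncc1>>C[N:8]1[CH2:3][CH:7]=[C:5](C=O)[CH2:4][C@@H:2]1c1ccncc1`. Reading the drawings, C5-C7 rises to a double bond, C4-C5 drops to a single bond, C7-C3 drops to a single bond and C2-N8 drops to a single bond. At the transition state the reacting atoms form a ring of six atoms, endo in both members.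

The one change is the group on C5: bromine in one, a formyl group in the other. C5 gains no new bond itself. It is bonded directly to C4, one end of the diene, and reaches C3, the other end, through C7. So the group stands next to a reacting atom. What does that swap do to the barrier? For the energies: the level is ωB97M-V/def2-TZVP//B3LYP-D3(BJ)/def2-SVP in the gas phase, the energies are given in electronic energy and a barrier is counted from the separated molecules, unless something else is named. The calculation finds that going from the bromo member to the formyl member lowers the barrier in electronic energy above the separated molecules at ωB97M-V/def2-TZVP//B3LYP-D3(BJ)/def2-SVP in the gas phase by 1.5 kcal/mol, from 22.8 kcal/mol to 21.3 kcal/mol.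

Now the two transition states, side by side. The bond orders are of Wiberg's kind, in the IAO basis and the charges are IAO charges, at B3LYP-D3(BJ)/def2-SVP. The group's neighbour is C4, and the bond C4 makes is C4-C2. Start there: which of the two new bonds has come further in the bromo member? At the transition state of the bromo member, C3-N8 is further along than C4-C2. And in the pair, how evenly do C4-C2 and C3-N8 change? In the computed structures, the synchronicity at the transition state of the formyl member, 0.78, is larger than that at the transition state of the bromo member, 0.60. What charge sits on C4 itself, the atom beside the group? At that atom, the charge on C4 at the transition state of the formyl member, -0.28 e, is more positive than that at the transition state of the bromo member, -0.34 e. At the nitrogen of C3-N8, the two members show N8 with a charge of -0.21 e at the transition state of the bromo member and N8 with a charge of -0.23 e at the transition state of the formyl member. How far have the forming bonds come on average, and what of C3 and C2? The two members are about the same in the mean share of their change in bond order that the two forming bonds have made, the charge on C3 and the charge on C2, all at the transition state. Where on the path does the saddle point sit? The transition state is early in both members.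

And where does each step end? Both give a ring with the group still on C5, `CN1CC=C(Br)C[C@@H]1c1ccncc1` and `CN1CC=C(C=O)C[C@@H]1c1ccncc1`. In the calculation, the reaction energy in electronic energy between the separate, relaxed molecules of the two sides at ωB97M-V/def2-TZVP//B3LYP-D3(BJ)/def2-SVP in the gas phase for the formyl member, -37.1 kcal/mol, is lower than that for the bromo member, -33.2 kcal/mol.

Does the charge on C4 at the transition state go along with the barrier?

In this pair the lower barrier in electronic energy above the separated molecules at ωB97M-V/def2-TZVP//B3LYP-D3(BJ)/def2-SVP in the gas phase goes with the less negative charge on C4 at the transition state.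

Now the two barriers at the level of the geometries. The barrier in electronic energy above the separated molecules at B3LYP-D3(BJ)/def2-SVP in the gas phase for the bromo member, 15.8 kcal/mol, and that for the formyl member, 14.9 kcal/mol, are about the same.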